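Read as drawn, the step is `CC(=O)O[c:3]1nc[cH:2][n:6][n:4]1.c1cncc([C:1]#[CH:8])c1>>CC(=O)O[c:3]1nc[cH:2][c:1](-c2cccnc2)[cH:8]1.[N:6]#[N:4]`. The ring of `CC(=O)O[c:3]1nc[cH:2][n:6][n:4]1` has six atoms, three of them nitrogen. Its acetoxy group stands on C3, and C3 is bonded to the ring nitrogen N4. N4 is bonded to N6, and N6 to C2, a ring carbon that bears hydrogen. The remaining two ring atoms, a nitrogen next to C3 and a carbon bearing hydrogen next to C2, link C3 to C2 on the other side of the ring. In `[CH:8]#[C:1]c1cccnc1` the triple bond joins C1, which carries the pyridine ring, to C8, which carries hydrogen. The new bonds are C3-C8 and C2-C1, so the alkyne end that bears hydrogen goes to the carbon with the acetoxy group, and the end with the pyridine ring goes to C2. C3-N4 and N6-C2 break, and N4 and N6 leave as `[N:6]#[N:4]`. In `CC(=O)O[c:3]1[cH:8][c:1](-c2cccnc2)[cH:2]cn1`, C8 and C1 stand where N4 and N6 stood, in a six-membered ring that holds one nitrogen.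

The step drawn here, read from left to right, is a Diels-Alder reaction of a triazine or pyridazine with an alkyne in which dinitrogen leaves in the same kinetic step. From the saddle point the path followed at this level leads down to the aromatic ring and dinitrogen and passes the bicyclic adduct's geometry without stopping at a minimum.

For all that follows, energies are given in electronic energy at B3LYP-D3(BJ)/def2-SVP in the gas phase and a barrier is counted from the complex of the two partners, unless something else is named. Throughout, the charges are IAO charges and the bond orders are of Wiberg's kind, in the IAO basis.

Where does the transition state lie? The transition state comes at 15% of the stretch of the path in which the bonds change. The bonds to read at this saddle point are C3-C8, C2-C1, C3-N4 and N6-C2. Once 15% of the stretch of the path in which the bonds change lies behind, the electronic energy at B3LYP-D3(BJ)/def2-SVP in the gas phase has come to 30.0 kcal/mol above the complex of the two partners; C3-C8 measures 2.07 Å (bond order 0.39), C2-C1 measures 2.26 Å (0.29), C3-N4 measures 1.39 Å (1.18), N6-C2 measures 1.37 Å (1.28). How high is the barrier? The calculation gives a barrier that comes to 30.0 kcal/mol above the complex of the two partners, in electronic energy at B3LYP-D3(BJ)/def2-SVP in the gas phase. Beside it stands a barrier that comes to 30.8 kcal/mol above the complex of the two partners, in electronic energy at ωB97M-V/def2-TZVP//B3LYP-D3(BJ)/def2-SVP in the gas phase. How far have the bond changes come at this saddle point? Judged by how far the bond changes have come at the transition state, 20% on average (under 40% early, over 60% late), the transition state is early; the per cent of the stretch says where it lies on the way, which is another measure.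

Do the bonds change together or one after the other? Along the path C3-C8 changes before C3-N4, and along the path C2-C1 changes before N6-C2. For the two new bonds, C3-C8 reaches half of its change at 23% of the stretch of the path in which the bonds change, and C2-C1 reaches half of its change at 28% of that stretch. For the two ring bonds that break, C3-N4 reaches half of its change at 71% of that stretch, and N6-C2 reaches half of its change at 71% of that stretch. The path runs in two stages through a single transition state, with no minimum between them.

Next in view are C3-N4 and N6-C2, with C3-C8 and C2-C1 beside them. In the calculation, once 99% of the stretch of the path in which the bonds change lies behind, the electronic energy at B3LYP-D3(BJ)/def2-SVP in the gas phase has come to 55.8 kcal/mol below the complex of the two partners; C3-C8 measures 1.41 Å (bond order 1.30), C2-C1 measures 1.42 Å (1.32), C3-N4 measures 2.25 Å (0.09), N6-C2 measures 2.32 Å (0.09). The path goes on beyond the point at 99% of that stretch: the energy there is still 36.2 kcal/mol above the minimum at the product end of the path. The step as a whole comes to a reaction energy of -92.0 kcal/mol between the minima at the two ends of the path, in electronic energy at B3LYP-D3(BJ)/def2-SVP in the gas phase.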